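How far along its path does the saddle point of this step lie, and does the step stand with the others of its class?

Let us take it slowly and begin with the drawing, `COC(=O)[N-:3][N+:5](C)=[CH2:7].NC(=O)[CH:8]=[CH2:2]>>COC(=O)[N:3]1[N:5](C)[CH2:7][C@H:8](C(N)=O)[CH2:2]1`, and with what each reacting atom carries. On the left stand two molecules. In one of them, N3 bears a methoxycarbonyl group and a formal negative charge. Its neighbour N5 bears a methyl group and a formal positive charge, and N5 is doubly bonded to C7. C7 is a methylene end: it has two hydrogens and carries no other group. In the other molecule, C8 and C2 share a carbon-carbon double bond. C8 bears a primary amide group and one hydrogen, while C2 is a methylene end with two hydrogens. So the chain N3, N5, C7 carries its two groups on the nitrogens, and the pair C8, C2 carries its one group on C8.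

As drawn, from left to right, this step is a 1,3-dipolar cycloaddition of an azomethine imine to an alkene.

Now go through the bonds one at a time. Two bonds form. C7-C8 is a new bond that joins the methylene end of the chain to the alkene carbon bearing the amide group. N3-C2 is a new bond that joins the nitrogen bearing the methoxycarbonyl group to the methylene end of the alkene. C7-N5 drops to a single bond, and C8-C2 drops to a single bond. The nitrogen-nitrogen bond stays in place, and nothing leaves either molecule.

The product is a five-membered ring. Going round it, you meet N3, N5, C7, C8 and C2, and C2 closes back onto N3. Neither nitrogen has a formal charge any more. Every group stays on its atom: the methoxycarbonyl group on N3, the methyl group on N5, the amide group on C8. C8 keeps its one hydrogen and is a stereocentre in the product as drawn. C7 and C2 are now ring methylene groups, C7 lying between N5 and C8, and C2 between C8 and N3. The transition state of this step has the endo shape, with the amide carbonyl group s-cis to the C8-C2 double bond.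

A bond's progress is the share made of its change in Wiberg bond order from end to end of the path; the energies, electronic, in the gas phase, at B3LYP-D3(BJ)/def2-SVP, count from the complex of the two partners. The barrier comes to 3.8 kcal/mol, the reaction energy to -38.4 kcal/mol. At the saddle point C7-C8 measures 2.41 Å (bond order 0.25) and N3-C2 measures 2.09 Å (bond order 0.37).

29%: so far, on the mean, the two forming bonds have come at the saddle point; over 120 steps of the class, computed alike, the median is 31%, and the middle eight tenths run from 27% to 34%: this step lies inside that span. These steps split at their median reaction energy, -37.5 kcal/mol: the more downhill half has its saddle points at a median of 31%, the other half at 32%: in this class the two halves do not part clearly; this step is of the more downhill half. Taken class by class, 87 classes computed alike: the classes' saddle points lie at a median of 27% in the third with the most downhill median reaction energies (-107.9 kcal/mol to -31.5 kcal/mol), 39% in the middle third, 51% in the third at the uphill end (-9.5 kcal/mol to +39.7 kcal/mol); this step's class, at -37.5 kcal/mol, belongs to the first third; for related steps textbooks know this direction, the more downhill the earlier the saddle point, as the Hammond postulate.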